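`CC(C)(C)[S@:3]([S:8][CH3:2])=[O:5]>>[CH2:2]=[S:8].CC(C)(C)[S:3][OH:5]`

`Brc1ccc([S@:3]([S:8][CH3:2])=[O:5])cc1>>[CH2:2]=[S:8].Brc1ccc([S:3][OH:5])cc1`

The two reactions shown share their class: either one, taken from left to right as drawn, is a syn elimination of a thiosulfinate over five centres, giving a thiocarbonyl compound and a sulfenic acid.

The tert-butyl member and the 4-bromophenyl member differ in one group, the one on S3: a tert-butyl group in the former, a 4-bromophenyl group in the latter. On the left-hand side of each reaction stands one molecule, a thiosulfinate: S3 carries that group, O5 and S8, and S8 carries the methyl carbon C2, with H2 among its hydrogens. On the right-hand side stand two molecules. One is the thiocarbonyl compound, with C2 doubly bonded to S8, the same molecule in both reactions. The other is the sulfenic acid, a chain from the group through S3 and O5 to H2. The same bonds change in both reactions. H2-O5 forms, H2-C2 breaks and S8-S3 breaks. C2-S8 is single on the left-hand side and double on the right-hand side; S3-O5 is double on the left-hand side and single on the right-hand side. The changed group sits directly on S3 on both sides, an atom whose bonds change, and on the right-hand side it belongs to the sulfenic acid. In the 4-bromophenyl member a ring carbon is bonded to S3, and the bromine stands on the ring carbon opposite it.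

Gas phase and electronic energy are common to the four reaction energies; the four numbers rest on the structures optimised at B3LYP-D3(BJ)/def2-SVP; a reaction energy is, for both members, the difference between the separate, relaxed molecules of the two sides, left-hand side subtracted from right-hand side; a difference of 1.0 kcal/mol or less is too close to call; above that, the lower reaction energy is the more negative or less positive one.

At B3LYP/def2-SVP the tert-butyl member shows a reaction energy of 16.6 kcal/mol, the 4-bromophenyl member one of 13.8 kcal/mol; the 4-bromophenyl member's reaction energy is the lower of the two, by 2.8 kcal/mol.

Taken at B3LYP-D3(BJ)/def2-SVP, the reaction energy is 23.8 kcal/mol in the tert-butyl member's case and 20.7 kcal/mol in the 4-bromophenyl member's, so that the 4-bromophenyl member lies 3.1 kcal/mol lower.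

The 4-bromophenyl member's reaction energy less the tert-butyl member's equals the energy of an exchange on paper, in which the 4-bromophenyl member's reaction runs forwards and the tert-butyl member's backwards.

From B3LYP/def2-SVP to B3LYP-D3(BJ)/def2-SVP, +7.2 kcal/mol is the shift of the tert-butyl member's reaction energy and +6.9 kcal/mol that of the 4-bromophenyl member's; the difference reads -2.8 kcal/mol at B3LYP/def2-SVP and -3.1 kcal/mol at B3LYP-D3(BJ)/def2-SVP and so changes by 0.3 kcal/mol.

For 64 pairs from 51 reactions of the class, this change of level shifts a reaction energy by 6.9 kcal/mol and the difference within a pair by 0.6 kcal/mol, median sizes; in eight pairs out of ten the difference changes by at most 1.0 kcal/mol; a lower member can be named at B3LYP/def2-SVP in 53 pairs: at B3LYP-D3(BJ)/def2-SVP the same member is lower in 49, the other in none, and the call is too close in 4; this pair is part of that count.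

For one more pair from the class, take the difference at B3LYP-D3(BJ)/def2-SVP to be its value at B3LYP/def2-SVP: within 1.0 kcal/mol of that value eight times out of ten; of the 53 ranked pairs the ranking survives in 49; single reaction energies are shifted at least twice as much, 6.9 kcal/mol against 0.6 kcal/mol in the median; what is measured is the change of level, not the error of either level.

Held against that rule, this pair's difference changes by 0.3 kcal/mol, within the rule's 1.0 kcal/mol; and the 4-bromophenyl member keeps the lower reaction energy from B3LYP/def2-SVP to B3LYP-D3(BJ)/def2-SVP.

How often such an estimate holds was counted on some computed cases of the class; for further cases it may hold less often.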